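Bonds to make in `N#Cc1ccc([N:2]=[N+:4]=[N-:6])cc1.C[C:9]#[C:3]CO>>C[c:9]1[n:6][n:4][n:2](-c2ccc(C#N)cc2)[c:3]1CO`: N2-C3 and N6-C9. No bond is drawn as breaking outright. Three further bonds need keeping in view: C3-C9, drawn triple on the left and a ring bond on the right, and N2-N4 and N4-N6, each drawn double on the left and a ring bond on the right.

Reading the partners off the drawing: the azide `N#Cc1ccc([N:2]=[N+:4]=[N-:6])cc1` has the chain N2, N4, N6, attached to a benzene ring through N2, with the cyano group para to N2. N4 carries the formal plus charge, N6 the formal minus charge. The alkyne `C[C:9]#[C:3]CO` has C3 and C9 joined by the triple bond; C9 carries a methyl group and C3 a hydroxymethyl group. Each end of the chain gets one new bond, so N2 pairs with C3 and N6 pairs with C9. N4 gets no new bond; it stays the middle atom of the chain and becomes a ring atom between N2 and N6.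

On the right of the arrow stands `C[c:9]1[n:6][n:4][n:2](-c2ccc(C#N)cc2)[c:3]1CO`. This product holds a five-membered ring of three nitrogens and two carbons. The benzene ring sits on N2, the methyl group on C9 and the hydroxymethyl group on C3. The cyano group and the hydroxyl group appear unchanged on both sides of the arrow.

The step drawn here, read from left to right, is a 1,3-dipolar cycloaddition of an azide to an alkyne.

Conventions for these notes, to keep straight when I reread them. The setting, unless another is named: electronic energy, B3LYP-D3(BJ)/def2-SVP, the gas phase, with a barrier measured from the complex of the two partners. By bond order is meant the Wiberg bond order in the IAO basis, by charge the IAO charge.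

The atoms to watch are the pairs N2 with C3 and N6 with C9. 1% into the stretch of the path in which the bonds change, the electronic energy at B3LYP-D3(BJ)/def2-SVP in the gas phase stands at 14.2 kcal/mol above the complex of the two partners; N2-C3 is 2.52 Å long (bond order 0.06), N6-C9 is 2.50 Å long (0.07).

How high is the barrier for this step? The climb comes out as a barrier of 21.0 kcal/mol at B3LYP-D3(BJ)/def2-SVP in the gas phase, in electronic energy, above the complex of the two partners, and beside it stands a barrier of 24.8 kcal/mol at ωB97M-V/def2-TZVP//B3LYP-D3(BJ)/def2-SVP in the gas phase, in electronic energy, above the complex of the two partners.

Where does the transition state lie? 29% of the stretch of the path in which the bonds change lies before the transition state. Early or late is judged here by the bond orders: on average the two forming bonds have come 22% of their way at the transition state (early under 40%, late over 60%), which makes it early; the place on the way, in per cent of the stretch, is a second measure. The path runs in one stage.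

Back to the same pairs, N2 with C3 and N6 with C9, near the other edge of the stretch. 97% into the stretch of the path in which the bonds change, the electronic energy at B3LYP-D3(BJ)/def2-SVP in the gas phase stands at 40.9 kcal/mol below the complex of the two partners; N2-C3 is 1.51 Å long (bond order 1.09), N6-C9 is 1.38 Å long (1.25). The point at 97% of that stretch is not the path's end: its energy stands 20.3 kcal/mol above the minimum at the product end of the path. The calculation gives a reaction energy of -61.2 kcal/mol at B3LYP-D3(BJ)/def2-SVP in the gas phase, in electronic energy, between the minima at the two ends of the path.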